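`CC[C@H](C)[C@@H](O)[C:4]([C@H]1C2=COC(C)=CC2=CC(=O)[C@@]1(C)O)=[O:2].[IrH+:6]<-1<-2<-3<-45(<-[c-]6([c]1(C)[c]4(C)[c]3([c]62C)C)C)<-[NH2:7]CC[N:5]5S(=O)(c1ccc(C)cc1)=O`

A: The sulfonyl group on N5, the carbons joining N5 to N7, and the fused rings of the substrate stay the same on both sides of the step.

B: Here is the step. `CC[C@H](C)[C@@H](O)[C:4]([C@H]1C2=COC(C)=CC2=CC(=O)[C@@]1(C)O)=[O:2].[IrH+:6]<-1<-2<-3<-45(<-[c-]6([c]1(C)[c]4(C)[c]3([c]62C)C)C)<-[NH2:7]CC[N:5]5S(=O)(c1ccc(C)cc1)=O>>CC[C@H](C)[C@@H](O)[C@H:4]([C@H]1C2=COC(C)=CC2=CC(=O)[C@@]1(C)O)[OH:2].[Ir+:6]<-1<-2<-3<-45([N:5](S(=O)(c6ccc(cc6)C)=O)CC[NH:7]5)<-[c-]5(C)[c]1([c]2([c]4([c]53C)C)C)C`

A: What sits on the metal?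

B: The ligands on Ir6 at the start include pentamethylcyclopentadienyl and a tosylated ethylenediamine. Ir6 also holds H6, and N7 carries H7.

A: How does the drawing treat those ligands?

B: Arrows mark ligand atoms that lend electrons to the metal, and arrows from neighbouring carbons stand together for one side-on hold. The whole is neutral, as the charges drawn on the metal and on its ring cancel.

A: And the substrate?

B: Its ketone sits at C4, flanked by a hydroxy-bearing carbon of a branched chain and a carbon of the fused rings. Those rings hold an oxygen in one ring and a second ketone in the other.

A: What happens to that ketone at C4?

B: In kind, the step is a transfer of two hydrogens, one from iridium and one from nitrogen, to a carbonyl group.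

A: As drawn, C4-H6 and O2-H7 form, and Ir6-H6 and N7-H7 break. The ketone at C4 becomes a secondary alcohol, and N7 ends as an amido nitrogen on Ir6.

B: The source of structures and energies is OrbMol v2, a neural network potential.

A: At the start and at the end the two molecules make up a single complex.

B: The forecaster was given the structures, the type of step, the method and a remark on the start, and no number. The forecaster read the iridium centre as saturated, with an electron-rich ring pushing density into H6 and coordination making H7 acidic on N7. It pictured both hydrogens moving in a concerted outer-sphere event, through a ring of atoms at the saddle, with the hydride leading and the proton following late. The sulfonyl group on N5 looked likely to tame the hydride somewhat, and the Ir6-H6 bond was judged strong enough to stretch appreciably before it broke. At C4 it weighed the crowding from the branched neighbours against activation by the nearby oxygens, and it let these roughly offset for a moderate barrier. It judged ketone reduction favourable, yet it reasoned that building the unsaturated amido complex from a strong hydride cost more, and that in the gas phase only a hydrogen bond from the alcohol to the amido or sulfonyl group offered relief. It settled on a step slightly uphill and a saddle point mid-to-slightly-late along the path.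

A: What did the calculation find for the energies?

B: OrbMol v2 imitates ωB97M-V/def2-TZVPD; a small network taught at that level on like steps corrected the electronic energies. Electronic energies contain no zero-point energy, while a hydrogen moves in this step. The zero is the starting minimum, with gas-phase electronic energy. The path crosses a saddle point 27.9 kcal/mol above the start. The barrier counts from one conformer and arrangement of the partners, and a lower one may exist. For the barrier the guess came to 11.0 kcal/mol, 16.9 kcal/mol too low. The end lies 8.4 kcal/mol above the start. On end minus start the forecaster said 4.0 kcal/mol, which is 4.4 kcal/mol too low. The end faces a barrier of 19.5 kcal/mol for the way back.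

A: What does the hydride do along the path?

B: In the reactant form Ir6-H6 is 1.58 Å, at the saddle point 2.00 Å. For Ir6-H6 at the saddle the guess came to 1.74 Å, 0.26 Å too short. At the transition state the hydride lies nearer to carbon than to the metal but still bridges both, and the proton is on the move. The angle Ir6-H6-C4 measures 155° in the transition structure. C4-H6 goes from 1.25 Å in the transition structure to 1.09 Å in the product form. The guess for C4-H6 in the transition state, 1.50 Å, proved 0.25 Å too long.

A: And the proton?

B: In the reactant form N7-H7 is 1.02 Å, at the transition state 1.10 Å. O2-H7 is 0.98 Å in the product form. No length is given for O2-H7 at the saddle, where the method is less certain. The angle N7-H7-O2 is 163° at the saddle point.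

A: What happens to the carbon-oxygen link at C4?

B: At the saddle point O2-C4 reads 1.31 Å; it is 1.21 Å in the reactant form and 1.42 Å in the product form.

A: And the nitrogens on the metal?

B: Ir6-N7 moves from 2.15 Å in the reactant form to 2.11 Å at the transition state and to 1.97 Å in the product form. In the reactant form Ir6-N5 is 2.12 Å, at the transition state 2.09 Å, in the product form 2.02 Å.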